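How high are the barriers on the four paths by which `C[CH:9]=[N+:1]=[N-:5]` can add across the double bond of `[CH2:7]=[C:2](C)Oc1ccccc1`, and how do their transition states compare?

The bonds to be made join C9 and N5 to the two ends of C7-C2: either C9-C7 and N5-C2 form, or C9-C2 and N5-C7 form. In either case C9-N1 drops to a single bond and C7-C2 drops to a single bond, while N1 and N5 remain joined. One connectivity is drawn in `C[CH:9]=[N+:1]=[N-:5].C[C:2](Oc1ccccc1)=[CH2:7]>>C[C@H:9]1[N:1]=[N:5][C@@:2](C)(Oc2ccccc2)[CH2:7]1`. Here C2, the carbon that bears the methyl and phenoxy groups, ends up bonded to N5, and C7, the methylene end, is bonded to both C2 and C9 in a ring of five atoms. The other connectivity is drawn in `C[CH:9]=[N+:1]=[N-:5].C[C:2](Oc1ccccc1)=[CH2:7]>>C[C@H:9]1[N:1]=[N:5][CH2:7][C@@:2]1(C)Oc1ccccc1`, where C2 is bonded to C9 and C7 to N5, again in a ring of five atoms. Each connectivity comes as two stereoisomers, with different relative configuration at C9 and C2. Path 2 leads to `C[C@@H]1C[C@](C)(Oc2ccccc2)N=N1` and path 1 to `C[C@@H]1C[C@@](C)(Oc2ccccc2)N=N1`; path 4 leads to `C[C@H]1N=NC[C@@]1(C)Oc1ccccc1` and path 3 to `C[C@@H]1N=NC[C@@]1(C)Oc1ccccc1`.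

Three things are open. How far have the new bonds come at each transition state? How high is each barrier? Do the four paths separate by connectivity, by stereoisomer, or by neither?

Charges are IAO charges and bond orders are Wiberg bond orders in the IAO basis, at B3LYP-D3(BJ)/def2-SVP. At each transition state the reacting atoms form a ring of five atoms, and the transition state is early in all four paths. Path 2 closes C9-C7 and N5-C2. On average the two forming bonds stand at 32% of their change in bond order at the transition state of path 2, with a synchronicity of 0.89 at the transition state of path 2. Path 1 closes the same two bonds on the way to the other stereoisomer. On average the two forming bonds stand at 32% of their change in bond order at the transition state of path 1, with a synchronicity of 0.89 at the transition state of path 1. Path 4 closes C9-C2 and N5-C7. On average the two forming bonds stand at 34% of their change in bond order at the transition state of path 4, with a synchronicity of 0.94 at the transition state of path 4. Path 3 closes that same pair of bonds. At the transition state of path 3, C9-C2 and N5-C7 are about equally far along, and on average the two forming bonds stand at 35% of their change in bond order at the transition state of path 3. Its saddle point shows a synchronicity of 0.95 at the transition state of path 3.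

Now the height of each saddle point. For the energies, the level is ωB97M-V/def2-TZVP//B3LYP-D3(BJ)/def2-SVP in the gas phase, the energies are given in electronic energy and a barrier is counted from the separated molecules, unless something else is named. The calculation assigns path 2 a 17.7 kcal/mol barrier in electronic energy above the separated molecules at ωB97M-V/def2-TZVP//B3LYP-D3(BJ)/def2-SVP in the gas phase on path 2. Path 1 has an 18.0 kcal/mol barrier in electronic energy above the separated molecules at ωB97M-V/def2-TZVP//B3LYP-D3(BJ)/def2-SVP in the gas phase on path 1. Path 4 shows an 18.6 kcal/mol barrier in electronic energy above the separated molecules at ωB97M-V/def2-TZVP//B3LYP-D3(BJ)/def2-SVP in the gas phase on path 4. Path 3 comes to a 19.5 kcal/mol barrier in electronic energy above the separated molecules at ωB97M-V/def2-TZVP//B3LYP-D3(BJ)/def2-SVP in the gas phase on path 3.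

Take the two paths that share C9-C7 and N5-C2. Here the barrier in electronic energy above the separated molecules at ωB97M-V/def2-TZVP//B3LYP-D3(BJ)/def2-SVP in the gas phase of path 1 and that of path 2 lie 0.3 kcal/mol apart, which counts as about the same. Path 2 and path 1 lie too close to name a winner. Across the connectivities, the barrier in electronic energy above the separated molecules at ωB97M-V/def2-TZVP//B3LYP-D3(BJ)/def2-SVP in the gas phase of path 2 and that of path 4 lie 0.9 kcal/mol apart, which counts as about the same. For path 3, the barrier in electronic energy above the separated molecules at ωB97M-V/def2-TZVP//B3LYP-D3(BJ)/def2-SVP in the gas phase on path 3, 19.5 kcal/mol, is higher than that on path 2, 17.7 kcal/mol, and the barrier in electronic energy above the separated molecules at ωB97M-V/def2-TZVP//B3LYP-D3(BJ)/def2-SVP in the gas phase on path 3, 19.5 kcal/mol, is higher than that on path 1, 18.0 kcal/mol. Across the four paths the calculation finds a range of 1.8 kcal/mol between the lowest and the highest value of the barrier in electronic energy above the separated molecules at ωB97M-V/def2-TZVP//B3LYP-D3(BJ)/def2-SVP in the gas phase in the series.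

What do the two ends of the old double bond carry at each saddle point? Path 2 carries -0.33 e on C7 at the transition state of path 2 and 0.17 e on C2. Path 1 carries -0.33 e on C7 at the transition state of path 1 and 0.17 e on C2. Path 4 carries -0.35 e on C7 at the transition state of path 4 and 0.17 e on C2. Path 3 carries -0.35 e on C7 at the transition state of path 3 and 0.17 e on C2.

How do the four rings stand against the separated molecules? In rising order of the reaction energy in electronic energy between the separate, relaxed molecules of the two sides at ωB97M-V/def2-TZVP//B3LYP-D3(BJ)/def2-SVP in the gas phase: path 2, -41.6 kcal/mol; path 1, -40.4 kcal/mol; path 3, -35.8 kcal/mol, and path 4, -35.6 kcal/mol, about the same.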